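Question: following the reaction `COC(=O)OC[CH2:1][C:5](=O)[N:7]=[N+:3]=[N-:6]>>COC(=O)OC[CH2:1][N:7]=[C:5]=O.[N:3]#[N:6]` along its path, which bonds change, in what sequence, where does the transition state lie, and how high is the barrier?

Start with the groups around the reacting atoms in `COC(=O)OC[CH2:1][C:5](=O)[N:7]=[N+:3]=[N-:6]`. C5 is a carbonyl carbon: it carries a double bond to oxygen, and its two other neighbours are the methylene carbon C1 and the azide nitrogen N7. The azide chain runs N7, N3, N6, with a formal positive charge on N3 and a formal negative charge on N6. C1 is joined to a second methylene group, and that group bears an oxygen of the methyl carbonate group at the other end of the chain. None of the atoms of the carbonate group is among the reacting atoms.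

On the product side stand two molecules. In `COC(=O)OC[CH2:1][N:7]=[C:5]=O` C1 is bonded to N7, and N7 is doubly bonded to C5, which keeps its oxygen. The molecule `[N:3]#[N:6]` is the pair N3 and N6 alone, joined by a triple bond.

Comparing the two sides gives the list of changes. One bond forms, C1-N7. Two bonds break, C1-C5 and N7-N3. C5-N7 rises to a double bond, and N3-N6 goes from a double bond as drawn to a triple bond. C1 thus changes its partner from C5 to N7.

As drawn, from left to right, this step is a Curtius rearrangement.

Three things are open. Where along the path does the transition state lie? Do the bonds change together or one after the other? And how high is the barrier?

In this answer, energies are given in electronic energy at B3LYP-D3(BJ)/def2-SVP in the gas phase, unless something else is named, and a barrier is counted from the minimum at the reactant end of the path. Charges are IAO charges and bond orders are Wiberg bond orders in the IAO basis.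

On the path, look at N7, where C1-N7 and N7-N3 meet, and at C1-C5 beside them. There the calculation finds that at 25% of the stretch of the path in which the bonds change the electronic energy at B3LYP-D3(BJ)/def2-SVP in the gas phase is 37.2 kcal/mol above the minimum at the reactant end of the path, with C1-N7 at 2.18 Å (bond order 0.16), C1-C5 at 1.60 Å (0.78), N7-N3 at 1.81 Å (0.47).

Now the summit of the path. The transition state lies at 26% of the stretch of the path in which the bonds change, and judged by how far the bond changes have come, the transition state is early. The path has a single stage. The transition state carries a barrier of 37.3 kcal/mol in electronic energy above the minimum at the reactant end of the path at B3LYP-D3(BJ)/def2-SVP in the gas phase. Beside it stands a barrier of 28.9 kcal/mol in electronic energy above the minimum at the reactant end of the path at ωB97M-V/def2-TZVP//B3LYP-D3(BJ)/def2-SVP in the gas phase.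

Now the sequence of the bond changes. Each of the three bonds that form or break has its own place on the path: N7-N3 reaches half of its change at 17% of the stretch of the path in which the bonds change, C1-C5 reaches half of its change at 47% of that stretch, and C1-N7 reaches half of its change at 52% of that stretch. Along the path N7-N3 changes before C1-N7, and along the path C1-C5 lags behind N7-N3. For the pair at C1, C1-C5 and C1-N7 are about equally far along at the transition state.

Next, look at C1, which is bonded to C5 in the drawn reactant and to N7 in the drawn product, and at the gap between N7 and N3, the pair of atoms that lie in different molecules on the product side. In the calculation, at 75% of the stretch of the path in which the bonds change the electronic energy at B3LYP-D3(BJ)/def2-SVP in the gas phase is 4.6 kcal/mol below the minimum at the reactant end of the path, with C1-N7 at 1.68 Å (bond order 0.76), C1-C5 at 1.96 Å (0.15), N7-N3 at 2.49 Å (0.02). The point at 75% of that stretch is not the path's end: its energy stands 41.8 kcal/mol above the minimum at the product end of the path. The whole step has a reaction energy of -46.4 kcal/mol in electronic energy between the minima at the two ends of the path at B3LYP-D3(BJ)/def2-SVP in the gas phase. With the geometries unchanged, a better level, ωB97M-V/def2-TZVP, gives this step a reaction energy of -54.5 kcal/mol.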